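Let us put both reactions on the board and read the drawings. The vinyl member is `C=[C:9]=[CH2:1].C=C[CH:4]=[CH2:5]>>C=C[C:4]#[CH:5].C=[CH:9][CH3:1]`, the 1-iminoethyl member is `C=[C:9]=[CH2:1].[H]/N=C(/C)[CH:4]=[CH2:5]>>C=[CH:9][CH3:1].[H]/N=C(/C)[C:4]#[CH:5]`. In each, allene takes up two hydrogen atoms from an ethene unit. C1-H5 forms and C9-H4 forms. On the other partner the bond from C5 to H5 breaks and the bond from C4 to H4 breaks. In the products C4 and C5 share a triple bond, and C1 and C9 share a single bond. At the transition state the reacting atoms form a ring of six atoms.

What do we change? Only the group on C4, an atom that gives up its hydrogen H4. In one member C4 carries a vinyl group. In the other it carries a 1-iminoethyl group, whose imine carbon is bonded to C4 and bears a methyl group as well. C5, C1 and C9 have the same neighbours in both drawings.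

What would one say from the structures alone? The forecaster reasoned that both groups conjugate with the ethene unit and with the later triple bond, so that this part should cancel between the members. It thought the imine carbon would pull electron density off C4 and leave H4 more protonic. The forecaster argued that the central allene carbon should prefer a hydrogen that brings electron density with it. It reasoned that the vinyl group would leave H4 richer in electrons, and that it would support any radical character at C4 at least as well. The forecaster therefore expected the vinyl member to have the lower barrier, with a small gap between the two.

Before any energy goes on the board, our convention: energies are given in electronic energy at B3LYP-D3/TZVP in the gas phase, unless something else is named, and a barrier is counted from the separate reactants, each as the data set optimised it on its own. The energies are the RGD1 data set's own, at B3LYP-D3/TZVP; the set assigned each saddle point to its reaction with a trained classifier and reports no path followed from any of them at a DFT level; bond orders and charges are ours, at B3LYP-D3(BJ)/def2-SVP on the data set's geometries. On which member lies below: the blind forecast that the vinyl member would have the lower barrier does not hold: the barrier in electronic energy at B3LYP-D3/TZVP in the gas phase (above the separate reactants, each as the data set optimised it on its own) for the 1-iminoethyl member, 56.2 kcal/mol, is lower than that for the vinyl member, 58.2 kcal/mol. From one member to the other, the barrier in electronic energy at B3LYP-D3/TZVP in the gas phase (above the separate reactants, each as the data set optimised it on its own) of the 1-iminoethyl member lies 2.0 kcal/mol below that of the vinyl member. As for the size of that gap, the blind forecast of 2.0 kcal/mol for the gap by which the vinyl member would lie below the other, both barriers taken in electronic energy at B3LYP-D3/TZVP in the gas phase (above the separate reactants, each as the data set optimised it on its own), came out 4.0 kcal/mol too large.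

Now we look at each saddle point, and for that we need one definition: bond orders are Wiberg bond orders in the IAO basis and charges are IAO charges, at B3LYP-D3(BJ)/def2-SVP on the data set's geometries. The changed group stands on C4. We ask about its bond to H4 and the bond that H4 makes to C9. In the calculation, H4-C4 and C9-H4 are about equally far along at the transition state of the vinyl member, and at the transition state of the 1-iminoethyl member, C4-H4 and C9-H4 are about equally far along. Next we set the bond at C4 against the one at C5: at the transition state of the vinyl member, H5-C5 is less advanced than H4-C4, and at the transition state of the 1-iminoethyl member, C4-H4 is further along than C5-H5. For the second hydrogen, H5, H5-C5 and C1-H5 are about equally far along at the transition state of the vinyl member, and C5-H5 and C1-H5 are about equally far along at the transition state of the 1-iminoethyl member. On position, the transition state is central in both members. Side by side, the two members are about the same in the mean share of their change in bond order that the four forming and breaking bonds have made, the charge on H5, the charge on C5, the charge on H4, the charge on C9, the charge on C1 and the synchronicity, all at the transition state. The atom that carries the changed group stands apart: the charge on C4 at the transition state of the vinyl member, -0.05 e, is more positive than that at the transition state of the 1-iminoethyl member, -0.10 e. What remains is where the step ends: the reaction energy in electronic energy at B3LYP-D3/TZVP in the gas phase (between the molecules of the two sides, each as the data set optimised it on its own) for the 1-iminoethyl member, 7.0 kcal/mol, is higher than that for the vinyl member, 4.7 kcal/mol.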